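`Fc1c(F)c(F)c([C+]([CH:9]=[CH2:4])[CH:5]=[CH2:2])c(F)c1F>>Fc1c(F)c(F)c(C2=[CH:5][CH2:2][CH2:4][CH+:9]2)c(F)c1F`

`Fc1ccc([C+]([CH:9]=[CH2:4])[CH:5]=[CH2:2])cc1>>Fc1ccc(C2=[CH:5][CH2:2][CH2:4][CH+:9]2)cc1`

As drawn, from left to right, either reaction is a 4 pi electrocyclic ring closure of a pentadienyl cation.

What stays the same in both reactions is the five-carbon chain of the cation. Its central carbon carries the formal positive charge and the aryl group, and it is bonded to two vinyl arms: C9 with its terminal C4 on one side, C5 with its terminal C2 on the other. C9 and C5 each bear one hydrogen, and C4 and C2 are methylene ends. The one bond that forms is C4-C2, which joins the two ends of the chain, and no pair of bonded atoms is parted. In the same step C4-C9 drops to a single bond, as does C5-C2, and the bond from the central carbon to C5 is drawn double in the product, where the formal positive charge stands on C9.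

The one group that is changed is the aryl ring. The pentafluorophenyl member has fluorine on all five ring carbons not linked to the chain. The 4-fluorophenyl member has one fluorine, at the ring position opposite that link, and hydrogen on the other four. In both, the ring is attached to the central carbon, which neither forms nor breaks a bond and lies next to C9 and C5. Each member's product is a cyclopentenyl cation, a five-membered carbon ring that keeps the aryl group on the former central carbon.

The two barriers have the same kind of zero: the reactant at its lowest located minimum; every barrier below is computed at B3LYP-D3(BJ)/def2-SVP in the gas phase; the geometries come from B3LYP-D3(BJ)/def2-SVP for both kinds of energy, the harmonic frequencies from the same level; no lower barrier is named where the two lie within 1.0 kcal/mol; a free energy here means 298.15 K and an ideal gas at 1 atm for every molecule.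

The barriers in electronic energy are 9.4 kcal/mol for the pentafluorophenyl member and 14.9 kcal/mol for the 4-fluorophenyl member; between the two lies a gap of 5.5 kcal/mol, the pentafluorophenyl member being the lower.

In free energy one finds a barrier of 9.3 kcal/mol for the pentafluorophenyl member and of 14.8 kcal/mol for the 4-fluorophenyl member; the gap is 5.5 kcal/mol, and the lower barrier is the pentafluorophenyl member's.

Between electronic energy and free energy the two barriers move by -0.1 kcal/mol (the pentafluorophenyl member) and -0.1 kcal/mol (the 4-fluorophenyl member): taken as the 4-fluorophenyl member's barrier less the pentafluorophenyl member's, the gap is +5.5 kcal/mol before the change and after, the same to the tenth.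

Taking the counted pairs of the class together, 72 pairs of 38 reactions, the sizes of the moves have these medians: 0.1 kcal/mol for a barrier, 0.2 kcal/mol for a gap; for eight of ten gaps the move is 0.8 kcal/mol or less; 61 of the pairs have a gap that is called in electronic energy: in free energy the order is kept in 59 of these, turned round in none and too close to call in 2; this pair is one of those counted.

For a further pair of this class, what the gap is in electronic energy serves as the estimate in free energy, and eight of ten stay within 0.8 kcal/mol of that; the barriers themselves move no further in this class: 0.1 kcal/mol in the median against 0.2 kcal/mol; the 0.8 kcal/mol comes from the spread of the gaps' moves and says nothing of the error of the harmonic treatment.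

This pair's gap moves by 0.0 kcal/mol, within the allowance of 0.8 kcal/mol; the order of the two holds, with the pentafluorophenyl member the lower in electronic energy as in free energy.

How often such an estimate holds was counted on some computed cases of the class; for further cases it may hold less often.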